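Begin at the reactant end of the path, before any bond has started to change. What do you have in front of you? The reactant is `C[C:9]1(C)[O:1][CH:5]=[C:2]1c1ccc(C(F)(F)F)cc1`, and the whole step, with its labels, is `C[C:9]1(C)[O:1][CH:5]=[C:2]1c1ccc(C(F)(F)F)cc1>>C[C:9](C)=[C:2](c1ccc(C(F)(F)F)cc1)[CH:5]=[O:1]`. As drawn, from left to right, this step is a four-electron ring opening of a 2H-oxete.

Now take the reactant atom by atom. It holds a four-membered ring. What is in that ring? Going round it, you meet O1, C5, C2 and C9, and C9 is bonded back to O1. The one double bond of the ring lies between C5 and C2. O1 is single-bonded to C5 on one side and to C9 on the other, and it carries nothing else.

Which groups sit on these atoms? C9 carries two methyl groups and has no hydrogen. C5 carries one hydrogen. C2 carries a phenyl ring, and that phenyl ring bears a trifluoromethyl group at the position para to C2. The two methyl groups therefore sit on the carbon bonded to the oxygen and to C2, and the substituted phenyl ring sits on the neighbouring ring carbon, the one that is doubly bonded to C5.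

Now go to the other end of the path, to `C[C:9](C)=[C:2](c1ccc(C(F)(F)F)cc1)[CH:5]=[O:1]`. What has become of the ring of four? It is gone, and the product is an open chain with an aldehyde group. C5 is the aldehyde carbon, still with its hydrogen, and O1 is attached to C5 alone. C2 still carries the phenyl ring, and C9 still carries both methyl groups.

Which bonds must change to get from one structure to the other? Lay the two drawings side by side and go through them. O1-C9 breaks. O1-C5 rises to a double bond. C2-C9 rises to a double bond. C5-C2 drops to a single bond. No hydrogen and no methyl group changes its carbon, and the phenyl ring stays on C2 throughout.

Where between these two structures does the saddle point stand, and where does that place this step among its class?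

Counted from the minimum at the reactant end of the path, the energies are electronic, at B3LYP-D3(BJ)/def2-SVP in the gas phase; how far a bond has come is measured by the share made of its change in Wiberg bond order from end to end of the path. 24.1 kcal/mol up to the saddle point, -18.4 kcal/mol from end to end of the path. The saddle point has O1-C9 at 2.09 Å (bond order 0.40). 59%: so far the breaking bond has come at the saddle point; over 237 steps of the class, computed alike, the median is 49%, and the middle eight tenths run from 45% to 58%: this step lies at the upper edge of that span, within a point of its end. Up to a reaction energy of -27.4 kcal/mol, their median, these steps make up the more downhill half, with saddle points at a median of 48%; the other half at 51%: 3 points apart, the more downhill half the less far along, but step by step the tie is weak (a correlation of +0.34 between reaction energy and progress; under +0.50): in this class the two halves do not part clearly; this step is of the less downhill half. Three classes computed alike, in the order of their median reaction energies, each with that median and with the median of how far the bonds have come at its saddle points: a gas-phase shift of a hydrogen from oxygen to silicon within the Lewis adduct of a silylene with a single water or alcohol molecule, the second half of the insertion into the O-H bond, 101 steps: -55.2 kcal/mol, 60%; this step's class, 237 steps: -27.4 kcal/mol, 49%; a [2,3] rearrangement of an allyl sulfinate to an allyl sulfone, 38 steps: +3.2 kcal/mol, 46%. A next step of this step's class has 9 points to allow for around the class's median: eight of ten or more of its steps keep within that. At the more reliable ωB97M-V/def2-TZVP the median reaction energy for the [2,3] rearrangement of an allyl sulfinate to an allyl sulfone would be about -11 kcal/mol in place of +3.2 kcal/mol, so over half of the steps counted for it are downhill, not uphill.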